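Take a look at this step with me, and start with the groups on the reacting atoms: `[CH2:1]=[O+:6][O-:5].CCO[C:8](C)=[CH2:9]>>CCO[C@@:8]1(C)[CH2:1][O:6][O:5][CH2:9]1`. On the left stands `[CH2:1]=[O+:6][O-:5]`: C1 carries two hydrogens and no other group, and it is double-bonded to O6, which bears the formal positive charge, while O5, joined to O6, bears the formal negative charge. Beside it stands `[CH2:9]=[C:8](C)OCC`. What sits on its double bond? C8 carries an ethoxy group, bound through its oxygen, and a methyl group, while C9 is a methylene end with two hydrogens. Every group other than hydrogen on the reacting carbons stands on C8.

As drawn, from left to right, this step is a 1,3-dipolar cycloaddition of a carbonyl oxide to an alkene.

Which atom meets which? Read the product, `CCO[C:8]1(C)[CH2:1][O:6][O:5][CH2:9]1`, and walk round its ring: C8, C1, O6, O5, C9, and back to C8. It is a five-membered ring of three carbons and two oxygens. Two bonds form. C1-C8 forms, joining the carbon of the carbonyl oxide to the alkene carbon that bears the ethoxy and methyl groups. O5-C9 forms, joining the terminal oxygen to the methylene end. C1-O6 drops to a single bond, and C8-C9 drops to a single bond. The bond between the two oxygens stays, and they now stand side by side in the ring.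

What becomes of the formal charges? The product has none: O5 and O6 are both neutral, each with two single bonds. And the carbons? C8 keeps its ethoxy and methyl groups and is now bound to four atoms other than hydrogen. C1 and C9 are ring methylene carbons, each bound to C8 and to one oxygen.

The saddle point of this step has the endo shape. Endo and exo go by the alkene's methyl group here, and not by its ether group. A path runs from that saddle point down to both ends. Where on that path does the saddle point stand, and where does that put this step among its like?

A bond's progress is the share made of its change in Wiberg bond order from end to end of the path; the energies, electronic, in the gas phase, at B3LYP-D3(BJ)/def2-SVP, count from the complex of the two partners. This step's barrier is 9.2 kcal/mol and its reaction energy -50.9 kcal/mol. The saddle point in numbers: C1-C8 2.30 Å (bond order 0.27) and O5-C9 2.27 Å (bond order 0.26). 27%: so far, on the mean, the two forming bonds have come at the saddle point; over 66 steps of the class, computed alike, the median is 21%, and the middle eight tenths run from 17% to 27%: this step lies at the upper edge of that span, within a point of its end. Of these steps the half with a reaction energy of -52.5 kcal/mol or under has its saddle points at a median of 20%, the other half at 25%: in this class the bonds have come less far at the saddle points of the more downhill steps; this step is of the less downhill half. Three classes, computed alike and ordered by their median reaction energies, each with that median and, behind it, the median of how far the bonds have come at its saddle points: this step's own class, 66 steps: -52.5 kcal/mol, 21%; 70 steps of the kind a ring closure of an alpha-diazoimine to a 1,2,3-triazole: -21.4 kcal/mol, 20%; 210 steps of the kind an electrocyclic ring opening of a cyclobutene: -9.5 kcal/mol, 45%. In this step's class the bonds have come within 6 points of the class's median in eight of ten or more of the steps: so much to allow for on a next step of the class; less far the more downhill that next step is.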